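The drawn reaction is `c1c(-[c:9]2[n:4][n:3][c:1]([n:2][n:6]2)C)ccc(c1)C(=O)N[C@H](C(O)=O)CCCC/N=C(/NO)C.[CH:5]1=[CH:11]CC1>>[N:2]1=[N:6][C@:9]2(c3ccc(cc3)C(=O)N[C@H](C(=O)O)CCCC/N=C(\C)NO)[C@H:11]3CC[C@H:5]3[C@:1]1([N:3]=[N:4]2)C`. The substrate carries a six-membered ring of four nitrogens and two carbons, and those two carbons, C1 and C9, sit opposite each other. C1 bears a methyl group. C9 bears a benzene ring whose para position holds an amide, and a long side chain runs on from the amide nitrogen. The cyclobutene brings C5 and C11, the two carbons of its double bond.

Which bonds must change? Two bonds form, C9-C11 and C1-C5. C11-C5 becomes a single bond. C9-N6, C9-N4, N2-C1 and C1-N3 each drop to a single bond, while N6-N2 and N3-N4 rise to double bonds. In kind, the step is a cycloaddition of an alkene to a tetrazine, as far as the bicycle that still holds nitrogen.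

How high should the barrier be, seen from the structures? The forecaster was given the structures, the changing bonds, the method and the questions, and no number. The forecaster reasoned that the tetrazine ring would be only moderately activated. The forecaster thought that the cyclobutene would be a less activated partner than cyclopropene. The forecaster argued that the para amide would withdraw electrons mildly and that the methyl group would donate slightly. The forecaster assumed that the long side chain would lie distant from the reacting centre. On these points the forecaster guessed a figure for the barrier.

How long should the forming bonds be at the saddle point? The forecaster pictured both of them as long. It reasoned that C9 would give up some conjugation with the aryl ring as it pyramidalized. It thought that the small methyl group would let C1 pyramidalize more easily. The forecaster expected C1-C5 to be slightly the shorter of the two.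

How high is the barrier, then? The energies and structures come from OrbMol v2, a neural network potential. The potential imitates ωB97M-V/def2-TZVPD. Energies and geometries both carry a correction from a small network trained on similar steps at the potential's target DFT level. The measure is gas-phase electronic energy, from the separated molecules. The computation gives an activation barrier of 9.4 kcal/mol. The blind forecast of 11.0 kcal/mol for the barrier ended up 1.6 kcal/mol too high. One starting conformer lies behind the barrier.

How do the two sides of the reaction compare? Setting them beside each other, the calculation arrives at a -29.2 kcal/mol reaction energy between the separated, relaxed molecules of the two sides.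

Wiberg bond orders and charges stem from GFN2-xTB. How do the bonds of the reacting atoms stand at the saddle point? The two forming bonds show a C9-C11 bond order of 0.28 in the transition state and a C1-C5 bond order of 0.32. The double bond of the cyclobutene shows a C11-C5 bond order of 1.51. On the aryl side of the ring the computed structure has a C9-N6 bond order of 1.22 and a C9-N4 bond order of 1.24. On the methyl side it has an N2-C1 bond order of 1.22 and a C1-N3 bond order of 1.23. The two nitrogen pairs come out with an N6-N2 bond order of 1.55 and an N3-N4 bond order of 1.54.

Where does charge stand between the two molecules? The substrate has taken up electron density at the transition state, and the cyclobutene has given up electron density at the saddle point.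

How long are the new bonds? In the product the computed structure shows a C9-C11 separation of 1.55 Å at the path's product end and C1-C5 at 1.54 Å at the end of the path. The saddle point has C9-C11 at 2.17 Å. The forecast of 2.27 Å for C9-C11 came out 0.10 Å too long. For the other new bond, the saddle point has C1-C5 at 2.10 Å at the saddle point. The guess of 2.23 Å for C1-C5 proved 0.13 Å too long.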